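Which bonds have to be made and broken in `C[C:9](=O)[O:2]/[C:3](C)=[N:5]/c1cccnc1>>C[C:9](=O)[N:5](c1cccnc1)[C:3](C)=[O:2]`?

As drawn, from left to right, this step is a Mumm rearrangement.

N5-C9 has to form and O2-C9 has to break. Both are single bonds to C9, the carbonyl carbon of an acetyl group. In the reactant that acetyl group is attached through O2 to C3, and C3 is double-bonded to N5. Read along the chain, the reacting atoms run N5, C3, O2, C9, and the new bond joins the two ends of that chain. A methyl group sits on C3. N5 in the reactant carries a pyridine ring, attached through the ring carbon two bonds from the ring nitrogen. Neither side carries a formal charge. The product is an imide, with two acetyl groups and the pyridine ring on N5. One of these acetyl groups has C9 as its carbonyl carbon. The second is built from C3 and O2, and O2 is now its carbonyl oxygen. Between the two sides, C3-O2 rises to a double bond and C3-N5 drops to a single bond.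

Throughout this class one molecule becomes another; the level is B3LYP-D3(BJ)/def2-SVP in the gas phase, for geometries and harmonic frequencies too; both reaction energies are differences between the reactant and the product, each at its lowest located minimum, product side less reactant side. This step's reaction energy: -13.7 kcal/mol in electronic energy, -13.2 kcal/mol with zero-point energy; the correction is +0.5 kcal/mol. With the count of molecules unchanged no vibration is won from free motion or lost to it; each vibration holds zero-point energy even at absolute zero, and the correction comes from how stiff the vibrations are on either side. Over 14,077 computed steps of every class in which one molecule becomes another (up to 26 non-hydrogen atoms), around a median of 0.0 kcal/mol, four in five of the corrections lie from -0.9 kcal/mol to +1.8 kcal/mol; a step of an unknown class can go by its electronic reaction energy alone, give or take 1.8 kcal/mol. Within the class, over 147 counted steps, the correction has its median at +0.9 kcal/mol; +0.4 kcal/mol to +1.1 kcal/mol holds four of five; this step lies inside that range. The reaction energy with zero-point energy of a further step of this class is estimated by its electronic reaction energy plus 0.9 kcal/mol, the margin being 0.5 kcal/mol (how far that range reaches from its median); the two margins come from how far the corrections scatter; the error of the level itself is in neither. This step by the coarser rule: -13.7 kcal/mol unchanged, against -13.2 kcal/mol from the calculation, a gap of 0.5 kcal/mol, inside that rule's margin of 1.8 kcal/mol. By the class's median, -13.7 kcal/mol plus 0.9 kcal/mol, the estimate for this step is -12.8 kcal/mol: a gap of 0.4 kcal/mol to the computed -13.2 kcal/mol, inside the class's margin of 0.5 kcal/mol; on this step the class's rule is the closer of the two.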